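`COC(OC)[C:1](=[O:7])[CH:10]=[C:5]=[O:6].CO[C:8]#[CH:9]>>COC(OC)[c:1]1[o:7][c:8](OC)[cH:9][c:5](=[O:6])[cH:10]1`

`COC(OC)[C:1](=[O:7])[CH:10]=[C:5]=[O:6].C[C:8]#[CH:9]>>COC(OC)[c:1]1[o:7][c:8](C)[cH:9][c:5](=[O:6])[cH:10]1`

Each of the two reactions drawn here, read from left to right, is a [4+2] cycloaddition of an alpha-oxoketene with an alkyne to a 4H-pyran-4-one.

The single change between the two structures lies on the alkyne: the methoxy member carries a methoxy group on C8, and the methyl member carries a methyl group there. The alpha-oxoketene is common to both. Its ketone carbon C1 is double-bonded to O7 and bears a dimethoxymethyl group; C1 is joined to C10, a CH carbon, which is double-bonded to the ketene carbon C5, itself double-bonded to O6. The alkyne is terminal, with a hydrogen on C9. In both members two bonds form, O7-C8 and C5-C9, and no bond breaks. The four-atom chain O7, C1, C10, C5 thereby joins the two alkyne carbons in a six-membered ring of C1, O7, C8, C9, C5 and C10. O7-C1 drops to a single bond, C1-C10 rises to a double bond, C10-C5 drops to a single bond, and C8-C9 ends as a double bond. The changed group therefore sits directly on a reacting atom, C8, the carbon that gains the new bond to O7. Each product is a pyranone, with O6 as the carbonyl oxygen on C5 and the dimethoxymethyl group on C1.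

The two barriers have the same kind of zero: the separated molecules; every barrier below is an electronic energy in the gas phase; one set of geometries, from B3LYP-D3(BJ)/def2-SVP, serves both levels; two barriers that lie 1.0 kcal/mol or less apart count as too close to call.

The methoxy member's barrier stands at 11.3 kcal/mol and the methyl member's at 21.5 kcal/mol at M06-2X/def2-TZVP: the methoxy member has the lower barrier, by 10.2 kcal/mol.

At ωB97M-V/def2-TZVP, the methoxy member has a barrier of 11.1 kcal/mol and the methyl member one of 20.9 kcal/mol; between the two lies a gap of 9.8 kcal/mol, the methoxy member being the lower.

Set against M06-2X/def2-TZVP, ωB97M-V/def2-TZVP moves the methoxy member's barrier by -0.2 kcal/mol and the methyl member's by -0.6 kcal/mol; the gap, the methyl member's barrier less the methoxy member's, goes from +10.2 kcal/mol to +9.8 kcal/mol: a move of 0.4 kcal/mol.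

Among 333 counted pairs that 229 reactions of the class form, 0.9 kcal/mol is the median size of a barrier's move and 0.3 kcal/mol that of a gap's; eight of ten gaps move by 0.5 kcal/mol or less; where the gap is called at M06-2X/def2-TZVP, in 231 pairs, the order holds at ωB97M-V/def2-TZVP in 212, turns in none and is too close to call in 19; this pair is one of those counted.

Should a further pair of this class come up, the gap at M06-2X/def2-TZVP carries over to ωB97M-V/def2-TZVP as it is, within 0.5 kcal/mol in eight cases of ten; the barriers themselves move at least twice as far: 0.9 kcal/mol in the median against 0.3 kcal/mol; none of these numbers says how accurate either level is.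

Here the gap moves by 0.4 kcal/mol, which is within the allowance of 0.5 kcal/mol; the methoxy member has the lower barrier at M06-2X/def2-TZVP and at ωB97M-V/def2-TZVP alike: the order holds.

How often such an estimate holds was counted on some computed cases of the class; for further cases it may hold less often.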